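`C=C[C:7]#[N+:8][O-:3].C[C@@H](Br)[CH:5]=[O:4]`

The ring where the bonds change has five atoms, C7, N8, O3, C5 and O4, and the reaction as drawn is `C=C[C:7]#[N+:8][O-:3].C[C@@H](Br)[CH:5]=[O:4]>>C=C[C:7]1=[N:8][O:3][C@H:5]([C@@H](C)Br)[O:4]1`.

The step drawn here, read from left to right, is a 1,3-dipolar cycloaddition of a nitrile oxide to a carbonyl group.

Two molecules stand on the left. The first is the nitrile oxide, with a triple bond C7-N8, a formal plus charge on N8, a formal minus charge on O3 and a vinyl group on C7. The second is an aldehyde, with C5 double-bonded to O4. Besides its hydrogen, C5 carries a two-carbon side chain; the inner carbon of that chain bears bromine and a methyl group and is a stereocentre. One molecule stands on the right, and neither formal charge is left in it.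

Two bonds are new on the product side. C7-O4 joins the nitrile carbon to the carbonyl oxygen, and O3-C5 joins the oxygen of the nitrile oxide to the carbonyl carbon. No pair of labelled atoms comes apart outright. C7-N8 is drawn as a double bond in the product, and O4-C5 drops to a single bond. C5 is a new stereocentre in the product, with O3 and O4 both bonded to it, and the bromine lies outside the ring, one carbon away from C5.

Both reaction energies are taken between the separate, relaxed molecules of the two sides, the reactant side's energy being taken off the product side's; the level is B3LYP-D3(BJ)/def2-SVP in the gas phase, for geometries and harmonic frequencies too; throughout this class two molecules become one; free energies are for ideal gases at 298.15 K, each species at 1 atm; the entropy term of a correction is minus that temperature times the change of entropy, so a loss of entropy gives it a plus sign. A correction of +17.7 kcal/mol leads from this step's reaction energy of -34.8 kcal/mol in electronic energy to -17.1 kcal/mol in free energy. The entropy term alone comes to +14.8 kcal/mol: the product is one molecule where two moved and turned freely, and that motion is now vibration; the remaining +2.9 kcal/mol of the correction comes from zero-point energy and thermal enthalpy. Leaving the class aside and counting all 30,148 computed steps in which two molecules become one, none larger than 28 non-hydrogen atoms, the median of the corrections is +18.1 kcal/mol and four in five fall between +16.0 kcal/mol and +19.8 kcal/mol; for a step whose class is not counted, that gives the rule by the count of molecules: electronic reaction energy plus 18.1 kcal/mol, margin 2.1 kcal/mol. That margin comes from the classes counted, most of them cycloadditions, and does not hold for every class: many steps that join two molecules add only about 15 kcal/mol. Narrowed to this class (75 counted steps) the median correction is +17.4 kcal/mol and four in five fall between +16.2 kcal/mol and +18.4 kcal/mol; the step told here stands inside that range. For a further step of the class: add 17.4 kcal/mol to its electronic reaction energy to obtain the one in free energy; margin 1.2 kcal/mol, that range's farthest reach from its median, which covers at least four in five of the counted steps; neither margin says how accurate a reaction energy is at this level: each measures the spread of the correction. The rule by the count of molecules, worked on this step, gives -16.7 kcal/mol where the calculation has -17.1 kcal/mol: 0.4 kcal/mol apart, inside that rule's margin of 2.1 kcal/mol. With the class known, -34.8 kcal/mol plus 17.4 kcal/mol comes to -17.4 kcal/mol, which leaves 0.3 kcal/mol to the computed -17.1 kcal/mol, inside the class's margin of 1.2 kcal/mol; on this step the class's rule is the closer of the two. B3LYP-D3(BJ)/def2-SVP puts this step's electronic reaction energy too high: on the same geometries ωB97M-V/def2-TZVP gives -42.9 kcal/mol.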